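`CC(=O)N(C)[C@@H:1](C)[C:3](=O)[N:5]=[N+:2]=[N-:8]`

On C1 stand a hydrogen, a methyl group and an amide nitrogen that carries its own methyl group and an acetyl group; the fourth neighbour of C1 is C3, the carbonyl carbon of an acyl azide. The reaction as drawn is `CC(=O)N(C)[C@@H:1](C)[C:3](=O)[N:5]=[N+:2]=[N-:8]>>CC(=O)N(C)[C@@H:1](C)[N:5]=[C:3]=O.[N:2]#[N:8]`. As drawn, from left to right, this step is a Curtius rearrangement.

The reactant is one molecule with a single stereocentre, at C1. Its reacting chain runs C1, C3, N5, N2, N8. C3 bears a double bond to its oxygen, which carries no label, and a single bond to N5. N5 is double-bonded to N2, and N2 is double-bonded to N8. N2 carries a formal positive charge and N8 a formal negative charge. The acetyl group and the two methyl groups lie outside this chain, and none of their bonds changes.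

Two bonds break and one forms. C1-C3 breaks. N5-N2 breaks. C1-N5 is the new bond, made in the same step. C3-N5 rises to a double bond, and N2-N8 rises to a triple bond, which makes up the whole of the second product, a nitrogen molecule. The main product is an isocyanate: N5 now bears C1 by a single bond and C3 by a double bond, and C3 bears N5 and its oxygen, each by a double bond. Both products as drawn carry no formal charge. C1 bears its hydrogen, its methyl group and the amide nitrogen as before, and the drawing gives it the same arrangement, with N5 in the place that C3 held.

Barriers from the reactant at its lowest located minimum, in electronic energy, in the gas phase, on geometries optimised at B3LYP-D3(BJ)/def2-SVP. The barrier of this step: 33.1 kcal/mol at B3LYP-D3(BJ)/def2-SVP; 28.0 kcal/mol at B3LYP-D3(BJ)/def2-TZVP; the move, -5.1 kcal/mol. The 203 steps of its class computed alike show -5.7 kcal/mol in the median for that change, eight of ten between -6.8 kcal/mol and -5.2 kcal/mol: this step lies over the upper end of that span. In eight of ten or more of these steps the class's median, added to the barrier at B3LYP-D3(BJ)/def2-SVP, gave the barrier at B3LYP-D3(BJ)/def2-TZVP to within 1.1 kcal/mol: on a next step of the class computed alike allow for that much. On this step itself 33.1 kcal/mol with the median added gives 27.4 kcal/mol, 0.6 kcal/mol from the 28.0 kcal/mol at B3LYP-D3(BJ)/def2-TZVP: within that allowance.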